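A: To the forecaster the first thought was an electrocyclic closure over four atoms. The open chain is `[H]/[N:6]=[C:5](\C)[CH:4]=[C:8]=C`, and the imine nitrogen N6 and the central allene carbon C8 stand at the two ends of the run N6, C5, C4, C8.

B: What do the drawn structures ask for?

A: N6-C8 forms, and that closes the four-membered ring of `C=[C:8]1[CH:4]=[C:5](C)[NH:6]1`. The outer double bond of the allene stays on C8 as a methylene outside the ring. C4-C8 drops to a single bond. C5-C4 rises to a double bond. C5-N6 drops to a single bond. The methyl group stays on C5.

B: How did the forecaster get from there to a barrier?

A: The forecaster reasoned that the small ring would cost roughly what the new sigma bond repays. It reasoned that the conjugation of the open chain would go as well. The climb was therefore expected to be high. Two things should ease it, in the forecaster's view. The forecaster thought that the allene carbon would be a good terminus since one of its pi bonds already stands orthogonal to the other. It reasoned that the lone pair on nitrogen would make that end nucleophilic toward the central allene carbon. The forecaster assumed that a conrotatory twist would add a torsional cost.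

B: And the geometry of the saddle point?

A: The forecaster pictured a nitrogen-carbon contact that would be developed yet still long. It reasoned that the termini should come close before sigma overlap could compete with the pi system. The forecaster judged that the geometry would have to be almost cyclic already, and it expected little or no energy to be released. From both it inferred where on the path the saddle point should lie.

B: Then the calculation. Begin with the structure.

A: At the saddle point the reacting atoms form a ring of four atoms, and the vibrational analysis gives a single imaginary frequency of 674i cm-1. The optimised structure has N6-C8 measuring 1.99 Å at the transition state. The forecast of 2.02 Å for N6-C8 was 0.03 Å too long, which counts as a hit. For scale, the closed ring has N6-C8 measuring 1.46 Å at the product end of the path.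

B: How is the bonding counted?

A: A convention comes with that: by bond order is meant the Wiberg bond order in the IAO basis, by charge the IAO charge, at B3LYP-D3(BJ)/def2-SVP. The new contact shows an N6-C8 bond order of 0.51 at the transition state. Around the ring stand a C4-C8 bond order of 1.45, a C5-C4 bond order of 1.29 and a C5-N6 bond order of 1.52.

B: Do the changes come in separate phases?

A: On that, along the path the bonds change in one stage.

B: What about the charges at the two termini?

A: The carbon end goes from C8 with a charge of 0.09 e at the reactant end of the path to C8 with a charge of 0.17 e at the transition state. The nitrogen end goes from N6 with a charge of -0.43 e at the reactant end of the path to N6 with a charge of -0.41 e at the transition state.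

B: How far along is the new bond?

A: In the calculation N6-C8 has made 47% of its change in bond order. As for the place of the saddle point, the blind forecast that the transition state would be late does not hold: this is a central transition state.

B: Now the energies. Under which convention?

A: For all of them, the level is ωB97M-V/def2-TZVP//B3LYP-D3(BJ)/def2-SVP in the gas phase and the energies are given in electronic energy, unless something else is named; a barrier is counted from the minimum at the reactant end of the path. Between open chain and ring lies a 3.1 kcal/mol reaction energy in electronic energy between the minima at the two ends of the path at ωB97M-V/def2-TZVP//B3LYP-D3(BJ)/def2-SVP in the gas phase.

B: How high is the climb, and do the functionals differ?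

A: The geometry level itself yields a barrier of 33.6 kcal/mol in electronic energy above the minimum at the reactant end of the path at B3LYP-D3(BJ)/def2-SVP in the gas phase. A second functional returns a barrier of 36.1 kcal/mol in electronic energy above the minimum at the reactant end of the path at M06-2X/def2-TZVP//B3LYP-D3(BJ)/def2-SVP in the gas phase. The reference functional gives a barrier of 34.8 kcal/mol in electronic energy above the minimum at the reactant end of the path at ωB97M-V/def2-TZVP//B3LYP-D3(BJ)/def2-SVP in the gas phase.

B: And the verdict on that number?

A: The blind forecast of 34.0 kcal/mol for the barrier in electronic energy above the minimum at the reactant end of the path at ωB97M-V/def2-TZVP//B3LYP-D3(BJ)/def2-SVP in the gas phase was 0.8 kcal/mol too low, which counts as a hit.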